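On the left of `O=C(Oc1ccccc1)[CH:5]=[CH2:4].C[C:6](=[O:9])[O:1][OH:2]>>O=C(Oc1ccccc1)[C@@H:5]1[CH2:4][O:2]1.C[C:6]([OH:9])=[O:1]`, C5 carries the ester group, with a phenyl ring on the ester's single-bonded oxygen, and C4 is a bare methylene end. In the peracid `C[C:6](=[O:9])[O:1][OH:2]`, O2 bears H2 and is bonded to O1, and O1 sits on C6, which also holds the carbonyl oxygen O9. As drawn, from left to right, this step is an epoxidation of an alkene by a peracid (the Prilezhaev reaction). Reading across the arrow, C4-O2 and C5-O2 form, O2-O1 and O2-H2 break, and H2-O9 forms in the same step. C4-C5 drops to a single bond, O1-C6 rises to a double bond and C6-O9 drops to a single bond. The products are the epoxide `O=C(Oc1ccccc1)[C@@H]1CO1` and acetic acid `CC(=O)O`.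

The forecaster reasoned that the ester on C5 would withdraw electron density from the double bond and that peracid attack should depend on the nucleophilicity of that bond. The forecaster judged the phenyl ester somewhat more withdrawing than an alkyl ester. The forecaster expected a barrier above that of an unactivated alkene. The forecaster reasoned that a carbon-carbon pi bond and a weak oxygen-oxygen bond would be traded for two strong carbon-oxygen sigma bonds. It expected the exchange to be strongly exothermic and the lost conjugation to be a minor penalty.

How high the climb is comes next. Energies are given in electronic energy at ωB97M-V/def2-TZVP//B3LYP-D3(BJ)/def2-SVP in the gas phase and a barrier is counted from the separated molecules, unless something else is named. For this saddle point the calculation gives a 27.4 kcal/mol barrier in electronic energy above the separated molecules at ωB97M-V/def2-TZVP//B3LYP-D3(BJ)/def2-SVP in the gas phase. The blind forecast of 22.0 kcal/mol for the barrier in electronic energy above the separated molecules at ωB97M-V/def2-TZVP//B3LYP-D3(BJ)/def2-SVP in the gas phase turned out 5.4 kcal/mol too low.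

The level of theory is the next thing to vary. Keeping the structures of the saddle point and of the minima on both sides as B3LYP-D3(BJ)/def2-SVP gave them, the barrier in electronic energy above the separated molecules in the gas phase is 13.8 kcal/mol at B3LYP-D3(BJ)/def2-SVP, 16.5 kcal/mol at B3LYP-D3(BJ)/def2-TZVP, 28.6 kcal/mol at M06-2X/6-311+G(d,p), 24.9 kcal/mol at ωB97X-D/def2-SVP and 27.4 kcal/mol at ωB97M-V/def2-TZVP. Within one functional, with B3LYP-D3(BJ)/def2-SVP as the reference, B3LYP-D3(BJ)/def2-TZVP//B3LYP-D3(BJ)/def2-SVP gives a barrier, counted from the separated molecules, that is 2.7 kcal/mol higher, in electronic energy in the gas phase. On changing functional and basis, with B3LYP-D3(BJ)/def2-SVP as the reference, M06-2X/6-311+G(d,p)//B3LYP-D3(BJ)/def2-SVP gives a barrier, counted from the separated molecules, that is 14.8 kcal/mol higher, in electronic energy in the gas phase. On changing the functional alone, with B3LYP-D3(BJ)/def2-SVP as the reference, ωB97X-D/def2-SVP//B3LYP-D3(BJ)/def2-SVP gives a barrier, counted from the separated molecules, that is 11.1 kcal/mol higher, in electronic energy in the gas phase.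

Solvent comes in last, through four continuum treatments. At B3LYP-D3(BJ)/def2-SVP, in electronic energy, a conductor-like polarizable continuum model of acetonitrile in place of the gas phase moves the barrier, counted from the separated molecules, by 0.3 kcal/mol: the two values count as about the same. At B3LYP-D3(BJ)/def2-SVP, in electronic energy, the SMD (solvation model based on density) continuum model of acetonitrile in place of the gas phase moves the barrier, counted from the separated molecules, by 0.6 kcal/mol: the two values count as about the same. A second solvent is treated in the same two ways. At B3LYP-D3(BJ)/def2-SVP, in electronic energy, a conductor-like polarizable continuum model of toluene in place of the gas phase moves the barrier, counted from the separated molecules, by 0.2 kcal/mol: the two values count as about the same. At B3LYP-D3(BJ)/def2-SVP, in electronic energy, the SMD (solvation model based on density) continuum model of toluene in place of the gas phase moves the barrier, counted from the separated molecules, by 0.7 kcal/mol: the two values count as about the same.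

The last question is where the step leads. The path ends with a -49.9 kcal/mol reaction energy in electronic energy between the minima at the two ends of the path at ωB97M-V/def2-TZVP//B3LYP-D3(BJ)/def2-SVP in the gas phase. The geometry's own method has a -50.4 kcal/mol reaction energy in electronic energy between the minima at the two ends of the path at B3LYP-D3(BJ)/def2-SVP in the gas phase. The separated species show a -45.8 kcal/mol reaction energy in electronic energy between the separate, relaxed molecules of the two sides at ωB97M-V/def2-TZVP//B3LYP-D3(BJ)/def2-SVP in the gas phase. The blind forecast of -50.0 kcal/mol for the reaction energy in electronic energy between the separate, relaxed molecules of the two sides at ωB97M-V/def2-TZVP//B3LYP-D3(BJ)/def2-SVP in the gas phase turned out 4.2 kcal/mol too low.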